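`C[C@H:9]1[O:1][CH:5]=[C:8]1F`

Take the ring on the left of the reaction and read off what sits on it, atom by atom. C9 carries a methyl group and one hydrogen, and it is joined to O1 and to C8. C8 carries the fluorine atom. C5 carries one hydrogen and nothing else outside the ring. O1 bears no substituent and bridges C5 and C9. The methyl group therefore sits on a carbon next to the oxygen, and the fluorine sits on the neighbouring carbon, at one end of the double bond.

Here is the whole change as drawn: `C[C@H:9]1[O:1][CH:5]=[C:8]1F>>C/[CH:9]=[C:8](\F)[CH:5]=[O:1]`.

How many atoms does the ring hold? Four: O1, C5, C8 and C9, with C5-C8 as its one double bond. C9 is the one saturated ring carbon, and it is a stereocentre as drawn.

Now the right-hand side. What remains of the ring? Nothing: you see an open chain that runs from the methyl group through C9, C8 and C5 to O1. The fluorine atom is still on C8, and the methyl group is still on C9. C5 and O1 now make an aldehyde group, and C8 and C9 are joined by a double bond that carries the fluorine at one end and the methyl group at the other. Reactant and product hold the same atoms, so this is an isomerisation.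

Which bonds have to change to get there? Begin with the ring bond from the oxygen to the saturated carbon: O1-C9 breaks, and the ring is open. No new bond forms, and every other pair of neighbours stays bonded. What changes is the order of those bonds. O1-C5 rises to a double bond. C8-C9 rises to a double bond. C5-C8 drops to a single bond. Read along the chain O1, C5, C8, C9 and you have single, double, single on the left, and double, single, double on the right.

No structure was relaxed in a solvent: each number there rests on single points at the gas-phase geometries and is set against the gas phase; energies are electronic, at B3LYP-D3(BJ)/def2-SVP, the barrier counted from the minimum at the reactant end of the path; 0.5 kcal/mol or less counts as about the same.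

For the opening of this ring, the calculation gives a barrier of 24.2 kcal/mol in the gas phase.

For acetonitrile, the conductor-like model lowers the barrier by 1.3 kcal/mol; SMD lowers it by 1.2 kcal/mol.

For toluene, the conductor-like model lowers the barrier by 0.7 kcal/mol; SMD lowers it by 0.6 kcal/mol.

Of the two solvents in the conductor-like model, acetonitrile gives the lower barrier, by 0.6 kcal/mol.

Charges are IAO charges.

The labelled atoms are O1, C5, C8 and C9 of the ring as drawn, and the bonds that change at them are O1-C9, which breaks, O1-C5 and C8-C9, which each rise to a double bond, and C5-C8, which drops to a single bond.

Signs aside, the labelled atoms bear about as much charge at the transition state as at the reactant end of the path.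

Take 100 steps computed alike whose labelled atoms bear about as much charge, signs aside, at the transition state: acetonitrile in the conductor-like model lowers the barrier in 48 of them, leaves it about the same in 35 and raises it in 17; this step is among the 48 with the lower barrier; in SMD acetonitrile lowers this step's barrier.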